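Notes to self on a pair of ring openings. Start from the drawings. The amino member is `N[C:4]1(N)[CH:5]=[CH:7][N:9]=[CH:6]1`, the methyl member is `C[C:4]1(N)[CH:5]=[CH:7][N:9]=[CH:6]1`. Each is a five-membered ring with one saturated carbon, C4, joined to C5 on one side and to C6 on the other, and with N9 sitting between C6 and C7. C4 carries one amino group in both. The second group on C4 is what varies: another amino group, or a methyl group. The varied group stands directly on an atom that gives up a bond. In full, for the amino member: `N[C:4]1(N)[CH:6]=[N:9][CH:7]=[CH:5]1>>N[C:4](N)=[CH:5][CH:7]=[N+:9]=[CH-:6]`. C4-C6 breaks, the ring becomes an open chain, C4 ends up as a trigonal alkene carbon doubly bonded to C5, C5-C7 drops to a single bond, C7-N9 rises to a double bond, and the drawn product has a formal negative charge on C6 and a formal positive charge on N9.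

What would one say from the structures alone? The forecaster reasoned that the stretching bond would polarise, with C6 taking electron density and C4 giving it up. It reasoned that an amino lone pair should feed the electron-poor C4 directly, while a methyl group was thought to offer only weak help. The forecaster argued that the rest of the skeleton is shared, so the whole difference should come from the donor strength at C4. It therefore expected the amino member to open with the lower barrier, by several units of energy.

Convention for everything below: barriers are counted from the minimum at the reactant end of the path; unless something else is named they are given in electronic energy, in the gas phase, at ωB97M-V/def2-TZVP//B3LYP-D3(BJ)/def2-SVP. On the direction, the blind forecast that the amino member would have the lower barrier holds: the barrier in electronic energy above the minimum at the reactant end of the path at ωB97M-V/def2-TZVP//B3LYP-D3(BJ)/def2-SVP in the gas phase for the methyl member, 53.7 kcal/mol, is higher than that for the amino member, 45.7 kcal/mol. As a difference between the two members, the barrier in electronic energy above the minimum at the reactant end of the path at ωB97M-V/def2-TZVP//B3LYP-D3(BJ)/def2-SVP in the gas phase of the amino member lies 8.0 kcal/mol below that of the methyl member. Regarding its size: the blind forecast of 6.0 kcal/mol for the gap by which the amino member would lie below the other, both barriers taken in electronic energy above the minimum at the reactant end of the path at ωB97M-V/def2-TZVP//B3LYP-D3(BJ)/def2-SVP in the gas phase, came out 2.0 kcal/mol too small, which counts as a hit.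

Now the two transition states, where the reacting atoms form a ring of five atoms. On position along the path, the transition state is late in both members. The bond to ask about is the one at the varied carbon, C4-C6. In the optimised saddle points, C4-C6 at the transition state of the methyl member, 2.58 Å, is longer than that bond at the transition state of the amino member, 2.47 Å. Where each step ends is the next thing to check: the reaction energy in electronic energy between the minima at the two ends of the path at ωB97M-V/def2-TZVP//B3LYP-D3(BJ)/def2-SVP in the gas phase for the amino member, 28.7 kcal/mol, is lower than that for the methyl member, 40.2 kcal/mol. For completeness, at the level of the geometries the amino member has a barrier of 36.6 kcal/mol in electronic energy above the minimum at the reactant end of the path at B3LYP-D3(BJ)/def2-SVP in the gas phase for the amino member, and the methyl member has a barrier of 45.0 kcal/mol in electronic energy above the minimum at the reactant end of the path at B3LYP-D3(BJ)/def2-SVP in the gas phase for the methyl member.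

How does the C4-C6 distance at the transition state go with the barrier in this pair? In this pair the lower barrier in electronic energy above the minimum at the reactant end of the path at ωB97M-V/def2-TZVP//B3LYP-D3(BJ)/def2-SVP in the gas phase goes with the shorter C4-C6 distance at the transition state.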